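Let us put the drawn step on the board: `[C@H]1([C@]([C@H](C[C@H](O)C(=C)C=C)[C@@]2([C@H](C(C)(CCC2)C)[C@H]1[OH:6])C)(O)C)O.C1CCCN1c1cc[n+:1]([C:8](C(C)C)=O)cc1.C([O-:4])(C)=O>>CC1(C)[C@@H]2[C@@H]([O:6][C:8](=O)C(C)C)[C@@H]([C@](O)(C)[C@H](C[C@H](O)C(C=C)=C)[C@]2(CCC1)C)O.[OH:4]C(=O)C.c1c(cc[n:1]c1)N1CCCC1`. The substrate carries several hydroxyl groups, and the one we care about is O6, bearing H6. In the isobutyryl pyrrolidinopyridinium the carbonyl carbon C8 is bonded to the ring nitrogen N1, which bears the formal positive charge, and a pyrrolidine ring sits on the pyridine ring across from N1. The acetate brings the negatively charged oxygen O4. Reading across the arrow, O6-C8 forms, H6-O4 forms, C8-N1 breaks and O6-H6 breaks. As drawn, the step is an acyl transfer from an acyl pyridinium ion to an alcohol, with a carboxylate taking the proton.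

Now we hear the forecast, before anything computed goes up. The forecaster saw the drawings, the bonds that change, the method and what was asked, but no number. The forecaster pictured a tightly bound ion pair in the gas phase, with the acetate held between the cationic ring and the hydroxyl group. The forecaster reasoned that this binding would stabilise the reactants. The forecaster argued that the branched isobutyryl group would hinder approach to C8. The hydroxyl at O6 was thought to sit in a tight spot too. These factors should raise the barrier above that of a simple alcohol. Charge neutralisation should keep that barrier in check.

For the transition state, the forecaster reasoned that the departure of the pyridine would come behind the oxygen attack, so C8-N1 should be stretched but unbroken. The forecaster also reasoned that acetate was much more basic than the developing oxonium oxygen. H6 should therefore be largely transferred at the transition state, with H6-O4 close to a normal acid hydroxyl bond.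

So how high does the climb come out? The source of coordinates and energies is a neural network potential named OrbMol v2. The potential stands in for ωB97M-V with def2-TZVPD. Every electronic energy holds a correction from a small network trained on similar steps at the potential's target DFT level. The scale is gas-phase electronic energy, from the starting minimum; at the start of the path the molecules form a single complex. We write up an activation barrier of 7.4 kcal/mol. The blind guess of 13.0 kcal/mol for the barrier lies 5.6 kcal/mol over the calculated value. For the step overall the calculation finds a -19.1 kcal/mol reaction energy from the first minimum to the last, where the products remain together as one complex. The barrier counts from one conformer and arrangement of the partners, and a lower one may exist.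

Now the bonds, and GFN2-xTB yielded the Wiberg bond orders. At the carbonyl carbon and the attacking oxygen we set down O6-C8 measuring 1.34 Å at the path's end and O6-C8 measuring 1.89 Å at the saddle point. Beside these goes an O6-C8 bond order of 0.38. At the hydroxyl itself the board gets O6-H6 measuring 0.98 Å in the path's first minimum and O6-H6 measuring 1.10 Å at the saddle. We add an O6-H6 bond order of 0.54.

Next comes the bond to the ring nitrogen, where we note a C8-N1 bond order of 0.82. The optimised structures give C8-N1 measuring 1.45 Å in the path's first minimum and C8-N1 measuring 1.53 Å at the transition state. The forecast of 1.80 Å for C8-N1 is 0.27 Å longer than the calculated value.

That leaves the acetate oxygen, with an H6-O4 bond order of 0.29. Its distance to the proton appears as H6-O4 measuring 0.97 Å at the product end and H6-O4 measuring 1.33 Å in the transition state. The forecast of 1.10 Å for H6-O4 is 0.23 Å shorter than the calculated value. Zero-point energy is left out of the electronic energies, while a hydrogen moves in this step. Not drawn is a hydrogen bond at the start and at the transition state, from a hydroxyl hydrogen of the substrate that stays on its atom to O4. A hydrogen bond that is not drawn joins a hydroxyl hydrogen that stays on its atom to a carbonyl oxygen at all three points. At the end of this path the pyridine has left the carbon; a shallow tetrahedral adduct on the way is not ruled out at the reference level.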